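`O=S(=O)(c1ccccc1)[CH:4]=[N+:6]=[N-:2].FC(F)(F)[C:5]#[CH:8]>>O=S(=O)(c1ccccc1)[C@H:4]1[N:6]=[N:2][CH:8]=[C:5]1C(F)(F)F`

`c1ccc([CH:4]=[N+:6]=[N-:2])cc1.FC(F)(F)[C:5]#[CH:8]>>FC(F)(F)[C:5]1=[CH:8][N:2]=[N:6][C@@H:4]1c1ccccc1`

The two reactions drawn here belong to one class: read from left to right, each is a 1,3-dipolar cycloaddition of a diazo compound to an alkyne.

One group is exchanged between the two structures: the phenylsulfonyl member carries a phenylsulfonyl group on C4, and the phenyl member carries a phenyl group on that atom. In the phenylsulfonyl member, a sulfur atom bearing two oxygen atoms stands between C4 and the benzene ring; in the phenyl member, the ring is attached to C4 directly. Each diazo compound contains a chain of three atoms, C4, N6 and N2, with a hydrogen on C4, a formal positive charge on N6 and a formal negative charge on N2. The partner in both reactions is one terminal alkyne: C5 carries a trifluoromethyl group, C8 carries a hydrogen, and a triple bond joins the two carbons. Two new bonds form, C4-C5 and N2-C8, so the atom bearing the exchanged group is itself a reacting atom, and the two ends of the chain are joined to the two alkyne carbons. C4-N6 drops to a single bond, and C5-C8, triple in the alkyne, is double in the product. Each product is a five-membered ring of C4, N6, N2, C8 and C5, with a second double bond between N2 and N6. In that ring, C4 bears its hydrogen and the exchanged group, and C5 bears the trifluoromethyl group.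

Each structure is optimised at B3LYP-D3(BJ)/def2-SVP, and the harmonic frequencies are computed on it at the same level; every barrier below is computed at B3LYP-D3(BJ)/def2-SVP in the gas phase; at 1.0 kcal/mol or less a gap counts as too close to call; for either member a barrier is the height above the separated molecules; for the free energies every molecule counts as an ideal gas at 1 atm and 298.15 K; at the saddle point the two molecules move as one: of two molecules' translation and rotation only one molecule's is left, and the free energy counts that loss where the electronic energy does not.

The phenylsulfonyl member comes to a barrier of 9.2 kcal/mol in electronic energy, the phenyl member to one of 6.4 kcal/mol; the phenyl member's is the lower by 2.8 kcal/mol.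

In free energy the calculation gives 23.1 kcal/mol for the phenylsulfonyl member and 19.3 kcal/mol for the phenyl member; the phenyl member's is the lower by 3.8 kcal/mol.

Going from electronic energy to free energy, the barrier of the phenylsulfonyl member moves by +13.9 kcal/mol, that of the phenyl member by +12.9 kcal/mol; with its sign, as the phenyl member's barrier less the phenylsulfonyl member's, the gap reads -2.8 kcal/mol and then -3.8 kcal/mol: a move of 1.0 kcal/mol.

Across 327 counted pairs of 313 reactions in this class, the median size of a barrier's move is 12.8 kcal/mol, that of a gap's move 0.6 kcal/mol; 1.1 kcal/mol or less is the move of eight gaps in ten; counted over the 226 pairs whose gap is called in electronic energy: the same order in free energy in 196, the other order in none, too close to call in 30; this pair is among those counted.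

For a further pair of this class, the estimate of the gap in free energy is the gap in electronic energy, to within 1.1 kcal/mol in eight cases of ten; a single barrier is another matter: its median move, 12.8 kcal/mol, is at least twice the gap's, 0.6 kcal/mol; these numbers are on the change of the kind of energy alone, not on how true the harmonic treatment is.

With 1.0 kcal/mol, the move of this pair's gap lies within the allowance of 1.1 kcal/mol; and the order stands: the lower barrier is the phenyl member's in electronic energy and in free energy.

How often such an estimate holds was counted on some computed cases of the class; for further cases it may hold less often.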